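Which bonds change when this open chain closes to two rings, `C/[CH:8]=[CH:5]/COC/[CH:1]=[CH:2]/[CH:6]=[CH2:4]>>C[C@@H:8]1[CH2:4][CH:6]=[CH:2][C@H:1]2COC[C@H:5]21`, and how high is the barrier?

Start with the bonds that have to be made: C4-C8 and C1-C5 form, and neither exists in the open chain. No atom leaves, and the reactant and the product have the same formula. The new bonds are paid for by the double bonds of the reactant, which holds three of them. C4-C6 drops to a single bond, C2-C1 drops to a single bond, and C8-C5 drops to a single bond. C6-C2, drawn as a single bond between two double bonds, rises to a double bond. Count them up: three double bonds become one, and two new single bonds appear.

Now walk along the chain. C4 is a methylene end, joined by its double bond to C6. C6 is joined to C2, and C2 is joined by its double bond to C1. These four carbons make up the conjugated pair of double bonds. C1 is bonded to a methylene group, that group is bonded to the ether oxygen, the oxygen is bonded to a second methylene group, and that group is bonded to C5. C5 carries the double bond to C8, and C8 bears the methyl group. The methyl group and the chain stand trans across C8-C5 as drawn.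

The new bonds tie the two ends of the conjugated pair, C1 and C4, to the two carbons of the other double bond, C5 and C8. C1-C5 closes the ring that holds the oxygen: C1, a methylene carbon, the oxygen, the other methylene carbon and C5, five atoms in all. C4-C8 closes the carbon ring: C8, C4, C6, C2, C1 and C5, six atoms in all. The two rings share C1-C5. The one double bond of the product, C6-C2, lies in the carbon ring, and the methyl group on C8 is a substituent on that ring. The question left is the height of the barrier for this closure.

Each number in a solvent rests on single points at the gas-phase geometries, in electronic energy at B3LYP-D3(BJ)/def2-SVP, and is set against the gas phase; the barrier is counted from the minimum at the reactant end of the path; up to 0.5 kcal/mol counts as about the same. The calculation finds for this ring closure a barrier of 20.3 kcal/mol in the gas phase. In acetonitrile the conductor-like model raises the barrier by 0.1 kcal/mol and SMD raises it by 0.3 kcal/mol: both count as about the same as in the gas phase. In toluene the conductor-like model raises the barrier by 0.1 kcal/mol and SMD raises it by 0.2 kcal/mol: both count as about the same as in the gas phase. Acetonitrile and toluene leave the barrier about where the other does, 0.0 kcal/mol apart, both in the conductor-like model. The charges are IAO charges. The labelled atoms are the carbons C1, C2, C4, C5, C6 and C8 as drawn, where C4-C8 and C1-C5 form, C6-C2 rises to a double bond, and C4-C6, C2-C1 and C8-C5 each drop to a single bond. At the transition state the labelled atoms bear about as much charge, signs aside, as at the reactant end of the path. Of every 100 steps computed alike whose labelled atoms bear about as much charge, signs aside, at the transition state, acetonitrile in the conductor-like model lowers the barrier in 54, leaves it about the same in 33 and raises it in 13: this step is one of the 33 with about the same barrier; in SMD acetonitrile leaves this step's barrier about the same.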